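You can read the groups straight off the drawing: `C=[C:5]=[O:7].O=[C:1]=[CH:4]Cl>>C=[C:5]1[O:7][C:1](=O)[C@H:4]1Cl`. What do you see on the left? Two ketenes, each a chain of carbon, carbon and oxygen joined by two double bonds. In `C=[C:5]=[O:7]` the central carbon is C5, its oxygen is O7, and the end carbon is a methylene group. In `O=[C:1]=[CH:4]Cl` the central carbon is C1, which carries its own oxygen, and the end carbon C4 bears one hydrogen and one chlorine. The chlorine therefore stands directly on a reacting atom, right next to C1, and the methylene carbon of the other molecule stays outside the bond changes. As drawn, from left to right, this step is a [2+2] cycloaddition of two ketenes to a 4-alkylidene beta-lactone (the diketene type).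

Which atoms meet? Two new bonds form. The C4-C5 bond forms between the end carbon of the chloroketene and the central carbon of the ketene. The C1-O7 bond forms between the central carbon of the chloroketene and the oxygen of the ketene. And what becomes of the old double bonds? C4-C1 drops to a single bond, and C5-O7 drops to a single bond. Note which oxygen takes part: O7 enters the new bonding, and the oxygen on C1 stays a carbonyl oxygen. What, then, is new in the product `C=[C:5]1[O:7][C:1](=O)[C@H:4]1Cl`? A four-membered ring of C1, C4, C5 and O7, with O7 as its one oxygen. C5 now bears an exocyclic methylene group, C1 bears its carbonyl oxygen, and C4 bears its hydrogen and chlorine and is drawn as a stereocentre.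

Geometries from B3LYP-D3(BJ)/def2-SVP; on them electronic energies in the gas phase, barriers from the separated molecules. At B3LYP/def2-SVP this step's barrier is 22.0 kcal/mol, at B3LYP-D3(BJ)/def2-SVP 17.5 kcal/mol: a move by -4.5 kcal/mol. Among the 266 steps of its class computed alike the median move is -6.1 kcal/mol; between -7.6 kcal/mol and -4.8 kcal/mol lie eight of ten: this step lies over the upper end of that span. Add the class's median to a barrier at B3LYP/def2-SVP: in eight of ten or more of these steps the sum lay within 1.5 kcal/mol of the barrier at B3LYP-D3(BJ)/def2-SVP; on a next step of the class allow for as much. On this step itself 22.0 kcal/mol with the median added gives 15.9 kcal/mol, 1.6 kcal/mol from the 17.5 kcal/mol at B3LYP-D3(BJ)/def2-SVP: outside that allowance.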